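`COc1ccc([C:7]#[N+:3][N-:8]C)cc1.[CH2:1]=[O:2]`

Two bonds have to be made, C7-O2 and N8-C1, in `COc1ccc([C:7]#[N+:3][N-:8]C)cc1.[CH2:1]=[O:2]>>COc1ccc([C:7]2=[N:3][N:8](C)[CH2:1][O:2]2)cc1`. As drawn, from left to right, this step is a 1,3-dipolar cycloaddition of a nitrile imine to a carbonyl group. The left side holds two molecules. The first, `C[N-:8][N+:3]#[C:7]c1ccc(OC)cc1`, is the nitrile imine: C7 is drawn triple-bonded to N3, N3 bears a formal positive charge, and N8, its neighbour, bears a formal negative charge. The second, `[CH2:1]=[O:2]`, is formaldehyde, with C1 double-bonded to O2. The right side holds one molecule, `COc1ccc([C:7]2=[N:3][N:8](C)[CH2:1][O:2]2)cc1`, drawn with no formal charges, and its five-membered ring contains C7, N3, N8, C1 and O2. The drawing has no bond that breaks outright. O2-C1 drops to a single bond. C7-N3, drawn triple on the left, is drawn double on the right. At C7 sits a phenyl ring, which carries a methoxy group in the para position. At N8 sits a methyl group. C1 is a methylene end with two hydrogens, and O2 bears no substituent. Each reaction energy is the difference between the separate, relaxed molecules of the two sides: what the product side has, less what the reactant side has; the geometries, the harmonic frequencies and the energies all come from one level, B3LYP-D3(BJ)/def2-SVP in the gas phase; the class is one in which two molecules become one. The correction of this step is +6.0 kcal/mol: its reaction energy is -59.0 kcal/mol in electronic energy and -53.0 kcal/mol with zero-point energy. Zero-point energy is what vibrations hold even at absolute zero; two molecules end as one, so free motion has turned into further vibrations, and the product side holds more zero-point energy. Over 22,029 computed steps of every class in which two molecules become one (up to 28 non-hydrogen atoms), the correction has a median of +4.5 kcal/mol, and four in five lie between +3.4 kcal/mol and +5.6 kcal/mol; where no class is known, add 4.5 kcal/mol to the electronic reaction energy and keep a margin of 1.1 kcal/mol. That margin comes from the classes counted, most of them cycloadditions, and holds less often outside them. For the 67 steps counted in this class alone the correction has a median of +5.2 kcal/mol and spans +4.2 kcal/mol to +6.3 kcal/mol in four cases of five; this step lies inside that range. With the class known, add 5.2 kcal/mol to a further step's electronic reaction energy to get the one with zero-point energy, with a margin of 1.1 kcal/mol, as far as that range reaches from the median; a margin here is on the correction alone, not on the reaction energy's own accuracy. Worked on this step, the rule by the count of molecules gives -54.5 kcal/mol; computed: -53.0 kcal/mol; 1.5 kcal/mol apart, outside the count's margin of 1.1 kcal/mol. By the class's rule the estimate is -59.0 kcal/mol plus 5.2 kcal/mol, or -53.8 kcal/mol: a gap of 0.8 kcal/mol to the computed -53.0 kcal/mol, inside that rule's margin of 1.1 kcal/mol; on this step the class's rule is the closer of the two.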